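In the reactant `CC(C)C[C:4]#[C:6][CH2:3][O:9][CH:7]=[CH2:8]` an ether oxygen, O9, joins two unsaturated groups. On one side stands a vinyl group, C7 bonded to O9 and doubly bonded to the unsubstituted methylene end C8. On the other side stands the methylene carbon C3, which leads into the triple bond between C6 and C4; C4 carries an isobutyl chain. In the product `CC(C)C[C:4]([CH2:8][CH:7]=[O:9])=[C:6]=[CH2:3]` the same atoms are joined differently. C8-C4 forms and O9-C3 breaks. C7-O9 rises to a double bond and gives the aldehyde group, while C8-C7 drops to a single bond. C3-C6 rises to a double bond and C6-C4 drops to a double bond, so C6 becomes the middle carbon of an allene whose free end is C3. The reacting atoms form a ring of six atoms at the transition state.

What would one expect from the structures alone? The forecaster reasoned that a shift of bonds around such a cyclic array would pass through one transition structure, and it expected no intermediate. The forecaster judged the groups on the reacting atoms to be unremarkable, so it expected a barrier like that of a plain vinyl ether rearrangement. It thought that this barrier should be raised somewhat because the alkyne would have to leave linearity and because an allene would be the costlier thing to make. The forecaster argued that the carbon-oxygen bond would be the weaker and more polarizable partner, so cleavage was expected to come before the making of the carbon-carbon bond. The forecaster assumed an energy release from the new carbonyl group that should move the transition state forward (a mistake if that means later, since an energy release tends to make a transition state earlier), but it thought that the alkyne and the long forming bond would keep the transition state near the middle.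

Two conventions come before the numbers: energies are given in electronic energy at B3LYP-D3(BJ)/def2-SVP in the gas phase, unless something else is named, and a barrier is counted from the minimum at the reactant end of the path. In addition, the charges are IAO charges and the bond orders are of Wiberg's kind, in the IAO basis.

The path is followed from the reactant end, with the eye on the two bonds that are made and broken. At a point on the climb, 24% into the stretch of the path in which the bonds change, the electronic energy at B3LYP-D3(BJ)/def2-SVP in the gas phase stands at 24.1 kcal/mol above the minimum at the reactant end of the path; C8-C4 is 2.38 Å long (bond order 0.16), O9-C3 is 1.67 Å long (0.70). The next thing to ask is where the summit stands, and the transition state comes at 39% of the stretch of the path in which the bonds change. Its height comes out as a 27.6 kcal/mol barrier in electronic energy above the minimum at the reactant end of the path at B3LYP-D3(BJ)/def2-SVP in the gas phase. On the same geometries the second functional yields a 32.1 kcal/mol barrier in electronic energy above the minimum at the reactant end of the path at ωB97M-V/def2-TZVP//B3LYP-D3(BJ)/def2-SVP in the gas phase. Regarding this height, the blind forecast of 29.0 kcal/mol for the barrier in electronic energy above the minimum at the reactant end of the path at B3LYP-D3(BJ)/def2-SVP in the gas phase lies 1.4 kcal/mol over the calculated value and counts as a hit. For the place of the summit among the bond changes, the blind forecast that the transition state would be central holds: judged by how far the bond changes have come, the transition state is central.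

How do the two bonds share the stretch? For the carbon-oxygen bond, O9-C3 is half changed at 40% of the stretch of the path in which the bonds change. For the carbon-carbon bond, C8-C4 is half changed at 52% of that stretch. Turning to the sequence: the blind forecast that O9-C3 would change before C8-C4 along the path has the numbers leaning its way: they put O9-C3 ahead, though not by enough on every measure for a firm call.

Beyond the summit the same two distances are worth a second look, now on the product side. There, 77% into the stretch of the path in which the bonds change, the electronic energy at B3LYP-D3(BJ)/def2-SVP in the gas phase stands at 8.2 kcal/mol above the minimum at the reactant end of the path; C8-C4 is 1.78 Å long (bond order 0.80), O9-C3 is 2.20 Å long (0.11). The blind forecast that the path would run in one stage holds: the path has a single stage.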